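`COC(=O)C[C:8]#[N+:9][S-:7].c1cc([C:5]#[CH:1])ccn1>>COC(=O)C[c:8]1[n:9][s:7][cH:1][c:5]1-c1ccncc1`

`CCC[C:8]#[N+:9][S-:7].c1cc([C:5]#[CH:1])ccn1>>CCC[c:8]1[n:9][s:7][cH:1][c:5]1-c1ccncc1`

The two reactions shown share their class: either one, taken from left to right as drawn, is a 1,3-dipolar cycloaddition of a nitrile sulfide to an alkyne.

The (methoxycarbonyl)methyl member and the propyl member take the same alkyne, an ethynylpyridine whose triple bond joins C5, which carries the pyridine ring, to C1, which carries a hydrogen. On the left-hand side of each reaction, this alkyne stands beside a nitrile sulfide, a chain of three atoms: C8 is triply bonded to N9, which bears the positive formal charge, and N9 is bonded to S7, which bears the negative one. The right-hand side of each reaction holds a single molecule without formal charges, an isothiazole, whose five-membered ring runs C8, N9, S7, C1, C5 and back to C8. Two bonds of that ring are absent on the left-hand side: C8-C5 forms between the nitrile sulfide carbon and the inner alkyne carbon, and S7-C1 forms between the sulfur and the terminal alkyne carbon. The triple bonds C8-N9 and C5-C1 are gone as triple bonds, and each of these atom pairs remains bonded within the ring. The one group that is changed sits on C8 on both sides, directly on an atom whose bonds change. In the (methoxycarbonyl)methyl member it is a methylene carrying a methyl ester; in the propyl member it is a straight chain of three carbons.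

Lower means further towards the negative; at 1.0 kcal/mol or less apart, two reaction energies are too close to call; neither the kind of energy nor the level changes: each number is an electronic reaction energy at B3LYP-D3(BJ)/def2-SVP; one definition serves both members: right-hand side less left-hand side, taken between the separate, relaxed molecules of the two sides; the four numbers rest on the structures optimised in the gas phase.

In the gas phase, -84.0 kcal/mol is computed as the reaction energy of the (methoxycarbonyl)methyl member, -79.2 kcal/mol as that of the propyl member; the difference comes to 4.8 kcal/mol, and the lower value belongs to the (methoxycarbonyl)methyl member.

In a conductor-like polarizable continuum model of toluene the reaction energy of the (methoxycarbonyl)methyl member is -81.3 kcal/mol and that of the propyl member -76.8 kcal/mol, so that the (methoxycarbonyl)methyl member lies 4.5 kcal/mol lower.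

Run the propyl member's reaction forwards and the (methoxycarbonyl)methyl member's backwards, on paper: the energy of that exchange is the propyl member's reaction energy less the (methoxycarbonyl)methyl member's.

Between the gas phase and the conductor-like model of toluene the shifts in reaction energy are +2.7 kcal/mol for the (methoxycarbonyl)methyl member, +2.4 kcal/mol for the propyl member; with its sign, the difference is +4.8 kcal/mol before and +4.5 kcal/mol after the change, 0.3 kcal/mol apart.

For 363 pairs from 281 reactions of the class, a reaction energy shifts by 1.8 kcal/mol in the median, a difference by 0.2 kcal/mol (sizes only); eight in ten differences change by 0.6 kcal/mol at most; ranking is possible in the gas phase for 186 pairs: in the conductor-like model of toluene the ranking comes out the same in 176, opposite in none, too close to call in 10; this pair is part of that count.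

On a further pair from this class, estimate the difference in the conductor-like model of toluene by the one in the gas phase; eight times out of ten the two lie within 0.6 kcal/mol; the lower member stays the lower in 176 of 186 pairs that can be ranked; for a single reaction energy the median shift is 1.8 kcal/mol, two times the difference's 0.2 kcal/mol or more; what is measured is the change of medium, not the error of the continuum model.

Carried over unchanged, this pair's difference would be off by 0.3 kcal/mol, within the 0.6 kcal/mol allowed; the (methoxycarbonyl)methyl member stays the lower member, in the gas phase and in the conductor-like model of toluene.

How often such an estimate holds was counted on some computed cases of the class; for further cases it may hold less often.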